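`O=[C:9]=[C:6](Cl)Cl.CC[C:1]#[C:8]C(C)=O`

The bonds to make are C6-C1 and C9-C8, and the reaction as drawn is `O=[C:9]=[C:6](Cl)Cl.CC[C:1]#[C:8]C(C)=O>>CC[C:1]1=[C:8](C(C)=O)[C:9](=O)[C:6]1(Cl)Cl`. No bond on that drawing breaks outright. C6-C9 drops to a single bond, and C8-C1 goes from the triple bond of the alkyne to the double bond of the ring. The ketene `O=[C:9]=[C:6](Cl)Cl` brings two chlorines on C6, and C9 ends up as the ring carbonyl carbon. The alkyne `CC[C:1]#[C:8]C(C)=O` brings an ethyl group on C1 and an acetyl group on C8. The product `CCC1=C(C(C)=O)C(=O)C1(Cl)Cl` has a four-membered ring.

The step drawn here, read from left to right, is a [2+2] cycloaddition of a ketene with an alkyne to a cyclobutenone.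

Before I plan around a reaction like this, I want to know how high its barrier is. But one saddle point can be quoted as several figures, all of them correct. Which kind of energy gives which figure, and how far apart do those figures lie?

I will start with the barest figure and work along the ladder. What follows is electronic energy at ωB97M-V/def2-TZVP on geometries from B3LYP-D3(BJ)/def2-SVP in the gas phase, with each barrier counted from the separated molecules, wherever nothing else is named. For this step, the calculation has a barrier that comes to 12.6 kcal/mol above the separated molecules, in electronic energy at ωB97M-V/def2-TZVP//B3LYP-D3(BJ)/def2-SVP in the gas phase.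

What happens once the vibrations of the molecules enter at their lowest level? We then get a barrier that comes to 12.8 kcal/mol above the separated molecules, in electronic energy with zero-point energy at ωB97M-V/def2-TZVP//B3LYP-D3(BJ)/def2-SVP in the gas phase.

And what about heat content? The next rung brings a barrier that comes to 12.5 kcal/mol above the separated molecules, in enthalpy at ωB97M-V/def2-TZVP//B3LYP-D3(BJ)/def2-SVP in the gas phase.

The rung a synthetic chemist cares about comes next. It is the cost of reaching the saddle point at a given temperature with all the motions of the molecules counted, and it is the quantity that enters a rate equation. Here the calculation arrives at a barrier that comes to 25.5 kcal/mol above the separated molecules, in free energy (harmonic, 1 atm) at ωB97M-V/def2-TZVP//B3LYP-D3(BJ)/def2-SVP in the gas phase.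

How large is that jump at the level used for the geometries? Going from electronic energy to free energy (harmonic, 1 atm) at B3LYP-D3(BJ)/def2-SVP in the gas phase raises the barrier, counted from the separated molecules, by 12.9 kcal/mol.

Free energy also leaves a choice in how the low modes are handled. The treatment after Grimme brings a barrier that comes to 26.5 kcal/mol above the separated molecules, in free energy (low modes after Grimme, 1 atm) at ωB97M-V/def2-TZVP//B3LYP-D3(BJ)/def2-SVP in the gas phase.

The last choice on the ladder is the standard state, the concentration to which the molecules are referred. The harmonic treatment then gives a barrier that comes to 23.7 kcal/mol above the separated molecules, in free energy (harmonic, 1 M) at ωB97M-V/def2-TZVP//B3LYP-D3(BJ)/def2-SVP in the gas phase. With the low modes after Grimme, the step has a barrier that comes to 24.6 kcal/mol above the separated molecules, in free energy (low modes after Grimme, 1 M) at ωB97M-V/def2-TZVP//B3LYP-D3(BJ)/def2-SVP in the gas phase.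

Where does the step lead once the ring has closed?

The step shows a -54.0 kcal/mol reaction energy between the minima at the two ends of the path, in electronic energy at ωB97M-V/def2-TZVP//B3LYP-D3(BJ)/def2-SVP in the gas phase.

The geometry calculation gives a -54.9 kcal/mol reaction energy between the minima at the two ends of the path, in electronic energy at B3LYP-D3(BJ)/def2-SVP in the gas phase.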